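`C/[N+:7]([O-:8])=[CH:6]/c1cccs1.C1C[CH:4]=[CH:5]1`

C6-C5 and O8-C4 are the two bonds to make, and the drawing shows where they go: `C/[N+:7]([O-:8])=[CH:6]/c1cccs1.C1C[CH:4]=[CH:5]1>>C[N:7]1[O:8][C@@H:4]2CC[C@@H:5]2[C@@H:6]1c1cccs1`. On the breaking side, nothing gets cut outright. C6-N7 drops to a single bond, and C5-C4 drops to a single bond.

On the left, N7 carries a methyl group, the positive charge and O8, which holds the negative charge, while C6 carries the thiophene ring. The partner is a four-membered carbon ring with its double bond between C4 and C5. On the right, the charges are gone, and N7, O8, C4, C5 and C6 make up a five-membered ring, fused to the four-membered ring at C4 and C5.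

As drawn, from left to right, this step is a 1,3-dipolar cycloaddition of a nitrone to an alkene.

The path treated here is the exo one: the rest of the alkene's ring, the ring that holds C5 and C4, points away from the dipole's middle atom, N7. At the transition state, the reacting atoms form a ring of five atoms.

Anyone planning this reaction wants one thing from the calculation: how high is the climb to that saddle point? Yet one saddle point can carry several numbers, all of them correct. Which number is being quoted, and how far apart do the numbers stand when the method behind them changes?

For this text, energies are given in electronic energy at ωB97M-V/def2-TZVP//B3LYP-D3(BJ)/def2-SVP in the gas phase and a barrier is counted from the complex of the two partners, unless something else is named. On that footing, the climb to the saddle point comes out as a 20.8 kcal/mol barrier in electronic energy above the complex of the two partners at ωB97M-V/def2-TZVP//B3LYP-D3(BJ)/def2-SVP in the gas phase.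

Now keep every atom where it is and change the method used to get the energy. One set of structures, the saddle point and the minima on both sides as optimised at B3LYP-D3(BJ)/def2-SVP, gives a barrier in electronic energy above the complex of the two partners in the gas phase of 18.2 kcal/mol at B3LYP-D3(BJ)/def2-SVP, 17.7 kcal/mol at B3LYP-D3(BJ)/6-31G(d), 17.9 kcal/mol at M06-2X/6-31G(d), 23.4 kcal/mol at ωB97X-D/def2-TZVP and 20.8 kcal/mol at ωB97M-V/def2-TZVP. Those are five answers to one question, each tied to its method.

Next, hold them one at a time against the method that built the geometries. One swap keeps the functional: in electronic energy in the gas phase, the change from B3LYP-D3(BJ)/def2-SVP to B3LYP-D3(BJ)/6-31G(d)//B3LYP-D3(BJ)/def2-SVP moves the barrier, counted from the complex of the two partners, by 0.5 kcal/mol: the two values count as about the same. Another swap changes it: in electronic energy in the gas phase, the change from B3LYP-D3(BJ)/def2-SVP to M06-2X/6-31G(d)//B3LYP-D3(BJ)/def2-SVP moves the barrier, counted from the complex of the two partners, by 0.3 kcal/mol: the two values count as about the same. For the third swap, in electronic energy in the gas phase, the change from B3LYP-D3(BJ)/def2-SVP to ωB97X-D/def2-TZVP//B3LYP-D3(BJ)/def2-SVP raises the barrier, counted from the complex of the two partners, by 5.2 kcal/mol.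

That covers the climb. Where does the step lead, once C6-C5 and O8-C4 are in place and the five-membered ring is closed?

The step shows a -19.7 kcal/mol reaction energy in electronic energy between the minima at the two ends of the path at B3LYP-D3(BJ)/def2-SVP in the gas phase. The step also shows a -27.6 kcal/mol reaction energy in electronic energy between the minima at the two ends of the path at ωB97M-V/def2-TZVP//B3LYP-D3(BJ)/def2-SVP in the gas phase.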